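Which bonds have to be made and broken, and between which labelled atoms, in the step `FC(F)(F)c1cccc([C:7]([CH:9]=[C:1]=[O:4])=[O:6])c1.C[C:2]#[C:10]C>>C[c:2]1[o:6][c:7](-c2cccc(C(F)(F)F)c2)[cH:9][c:1](=[O:4])[c:10]1C`?

As drawn, from left to right, this step is a [4+2] cycloaddition of an alpha-oxoketene with an alkyne to a 4H-pyran-4-one.

O6-C2 and C1-C10 are the two bonds that form. On the left side, no pair of bonded atoms comes apart on the right. The left side holds two molecules. The first is a ketene: O4 is doubly bonded to C1, C1 is doubly bonded to C9, and C9 carries one hydrogen and the acyl carbon C7. C7 is a carbonyl carbon with O6 as its oxygen, and its other substituent is a phenyl ring with a trifluoromethyl group in the meta position. The second molecule is a symmetrical alkyne whose triple bond joins C2 and C10, each of which carries one methyl group and no hydrogen. The right side holds one molecule, built on a six-membered ring of O6, C2, C10, C1, C9 and C7. The stretch O6, C7, C9, C1 of that ring comes from the ketene, and the stretch C2, C10 comes from the alkyne. Each alkyne carbon takes one new bond: C2 goes to the oxygen O6, and C10 goes to the carbon C1. O6 is now the ring oxygen. O6-C7 drops to a single bond. C9-C1 drops to a single bond. C7-C9 rises to a double bond. C2-C10, a triple bond on the left, is a double bond in the ring. O4 stands outside the ring as the carbonyl oxygen on C1.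

The comparison is of electronic energies in the gas phase; both levels are run on one set of geometries, from B3LYP-D3(BJ)/def2-SVP; each reaction energy is taken between the separate, relaxed molecules of the two sides. From B3LYP-D3(BJ)/def2-SVP to ωB97M-V/def2-TZVP this step's reaction energy goes from -61.0 kcal/mol to -55.1 kcal/mol: a shift of +5.9 kcal/mol. For this class (277 counted steps), the same change of level shifts the reaction energy by +6.0 kcal/mol in the median, by +4.5 kcal/mol to +7.2 kcal/mol in eight of ten; this step is among those counted and lies inside that span. For a further step of this class, add 6.0 kcal/mol to its reaction energy at B3LYP-D3(BJ)/def2-SVP to estimate the one at ωB97M-V/def2-TZVP, with a margin of 1.5 kcal/mol, as far as that span reaches from the median; it is the shift's spread that the margin measures: how near either level comes to the true value is another matter. For this step the rule yields -61.0 kcal/mol plus 6.0 kcal/mol, that is -55.0 kcal/mol, where ωB97M-V/def2-TZVP gives -55.1 kcal/mol, 0.1 kcal/mol away, inside the margin.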